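`CCC/[CH:2]=[S+:7]/[O-:5].CC(=O)[C:1]#[CH:6]`

How does this sulfine join up with the alkyne, and where along the way is the top of the barrier?

Start with the ring of five atoms in which the bonds change: C2, S7, O5, C1 and C6. The step as drawn is `CCC/[CH:2]=[S+:7]/[O-:5].CC(=O)[C:1]#[CH:6]>>CCC[C@H:2]1[S:7][O:5][C:1](C(C)=O)=[CH:6]1`. The step drawn here, read from left to right, is a 1,3-dipolar cycloaddition of a sulfine (a thiocarbonyl oxide) to an alkyne.

Let us read the structures slowly. In the sulfine `CCC/[CH:2]=[S+:7]/[O-:5]`, C2 carries the propyl group and one hydrogen and is doubly bonded to S7. S7 carries the positive formal charge and is bonded to O5, which carries the negative one. In the alkyne `[CH:6]#[C:1]C(C)=O`, C1 carries the acetyl group and is triply bonded to C6, which carries a hydrogen. Now trace the ring of the product `CCC[C@@H:2]1[CH:6]=[C:1](C(C)=O)[O:5][S:7]1`: C2, S7, O5, C1, C6 and back to C2.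

Two bonds form, C2-C6 and O5-C1. So each end of the sulfine's three-atom chain finds an end of the alkyne: C2 goes to the carbon with the hydrogen, O5 to the carbon with the acetyl group. C2-S7 drops to a single bond, and C6-C1 drops to a double bond. The formal charges drawn on S7 and O5 are gone in the product.

The drawings leave open what happens on the path between them. Where does the transition state lie? Do C2-C6 and O5-C1 change together, or one after the other? How high is the barrier?

Two terms come first. By bond order is meant the Wiberg bond order in the IAO basis, by charge the IAO charge. Energies are given in electronic energy at B3LYP-D3(BJ)/def2-SVP in the gas phase, unless something else is named, and a barrier is counted from the complex of the two partners.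

Now take the stretch of the path in which the bonds change, walking from the reactant end. Keep your eye on two pairs of atoms, C2 with C6 and O5 with C1, where the new bonds are to appear. In the calculation, at 24% of the stretch of the path in which the bonds change the electronic energy at B3LYP-D3(BJ)/def2-SVP in the gas phase is 14.1 kcal/mol above the complex of the two partners, with C2-C6 at 2.23 Å (bond order 0.25), O5-C1 at 2.47 Å (0.12).

Keep walking toward the top of the barrier, and ask where along the stretch it comes. The transition state lies at 34% of the stretch of the path in which the bonds change. Judged by how far the bond changes have come, the transition state is early.

Its height is the next thing to read. That saddle point carries a 15.3 kcal/mol barrier in electronic energy above the complex of the two partners at B3LYP-D3(BJ)/def2-SVP in the gas phase. Beside that number stands a 23.8 kcal/mol barrier in electronic energy above the complex of the two partners at ωB97M-V/def2-TZVP//B3LYP-D3(BJ)/def2-SVP in the gas phase.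

Now to the question of sequence, where you watch the two new bonds against each other. Along the path O5-C1 lags behind C2-C6. C2-C6 reaches half of its change at 38% of the stretch of the path in which the bonds change, and O5-C1 reaches half of its change at 64% of that stretch.

Walk on past the transition state and look once more at the two pairs of atoms: what lengths and bond orders have they reached? On this part of the path, at 98% of the stretch of the path in which the bonds change the electronic energy at B3LYP-D3(BJ)/def2-SVP in the gas phase is 36.9 kcal/mol below the complex of the two partners, with C2-C6 at 1.55 Å (bond order 0.99), O5-C1 at 1.43 Å (0.98). At 98% of that stretch the path is not yet at its end: the energy there lies 22.8 kcal/mol above the minimum at the product end of the path. For the step there is a reaction energy in electronic energy between the minima at the two ends of the path at B3LYP-D3(BJ)/def2-SVP in the gas phase that comes to -59.7 kcal/mol. Oxidised sulfur needs a larger basis than def2-SVP. With the geometries unchanged, a better level, ωB97M-V/def2-TZVP, gives this step a reaction energy of -48.8 kcal/mol.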